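The bonds to be made and broken are read off `C#[C:4][C:8](C)(N)[C-:1]=[NH2+:6]>>C#[C:4]/[C:1]([NH2:6])=[C:8](/C)N`: C1-C4 forms and C8-C4 breaks. A class here gathers steps in which the same bonds change; in this step a carbon-carbon bond forms, a carbon-carbon bond breaks, a carbon-carbon single bond becomes a double bond and a carbon-nitrogen double bond becomes a single bond; its fellow members are steps that start from one molecule, from a public data set, recomputed here. Membership goes by the changing bonds and by which of them share an atom, not by what else the molecule bears; the largest member has 9 non-hydrogen atoms. Reactant and product are isomers, with one molecule on either side of the arrow. The reactant is neutral overall, yet it is drawn with two formal charges on neighbouring atoms: C1 carries the minus charge and N6, which bears two hydrogens, carries the plus charge, and a double bond joins these two atoms. As drawn, C1 has two neighbours, C8 and N6, and bears no hydrogen. C8 is a quaternary carbon, bonded to C1, C4, a methyl group and an amino group. C4 is the inner carbon of an ethynyl group, whose terminal carbon bears one hydrogen. This ethynyl group is the substituent that changes its point of attachment: C4 is bonded to C8 in the reactant and to C1 in the product. At the saddle point, three of the four labelled atoms, C1, C4 and C8, form a ring, and N6 lies outside it. In the same step, C1-N6 drops to a single bond and C1-C8 rises to a double bond. The product is an alkene free of formal charges: C1 now bears the ethynyl group and the amino group of N6, and the ethynyl group and the methyl group on C8 stand trans across the new double bond as drawn. In this class one molecule passes through the saddle point; its barriers here are measured from the minimum at the reactant end of the path, at B3LYP-D3(BJ)/def2-SVP, on that level's own geometries and harmonic frequencies, the gas ideal at 1 atm, 298.15 K. From electronic to Gibbs free energy a barrier adds three changes: zero-point energy, thermal enthalpy, and entropy times minus the temperature. The electronic barrier of this step, 22.7 kcal/mol, becomes 21.6 kcal/mol in free energy: the correction amounts to -1.1 kcal/mol. 114 steps of the class are counted: their median correction is -1.3 kcal/mol, and four of five run from -2.2 kcal/mol to -0.5 kcal/mol; this step's correction lies inside that range. For a further step of the class: its electronic barrier less 1.3 kcal/mol, margin 0.9 kcal/mol: enough in at least four of five counted steps. Tried on this step: 22.7 kcal/mol with 1.3 kcal/mol taken off comes to 21.4 kcal/mol; the calculation gives 21.6 kcal/mol: 0.2 kcal/mol off, inside the margin.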